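On seeing `CC(C)C[C@@H]1c2nc(-c3ccccc3)cn2CCN1C(=O)[C@H](CS)[N:1](C)CCC[CH2:8][Br:7]>>CC(C)C[C@@H]1c2nc(-c3ccccc3)cn2CCN1C(=O)[C@H](CS)[N+:1]1(C)CCC[CH2:8]1.[Br-:7]`, the forecaster thought of two neutral groups turning into an ion pair. The drawing shows a displacement of bromide by an amine of the same chain, which closes a ring. In the reactant N1 carries a methyl group and a chain of four carbons, with C8 at the far end and Br7 on C8. N1 is also bonded to a carbon that bears a short thiol side chain and the amide carbonyl. The bond N1-C8 forms and C8-Br7 breaks. The product holds a five-membered ring with a positive nitrogen, and bromide is a separate anion.

The forecaster reasoned that in the gas phase the separation of charge would have to be paid for within the molecule alone. It reasoned that such a step should be slow and that charge should build up only as the bromide departed. The forecaster expected attraction to the new ammonium centre to be the main support for that charge. The forecaster judged the ring closure favourable. The neighbouring amide carbonyl should weaken the nitrogen as a nucleophile and should raise the barrier somewhat. Against this, the forecaster thought that a large, polarizable molecule could help the departing bromide. It assumed that bromide would be a good leaving group. For the geometry, the forecaster pictured a late transition state. It expected the bond to bromine to be stretched clearly past its normal length. The forecaster expected the new bond from N1 to C8 to be fairly advanced but longer than in the product. It reasoned that the ring and the need to separate charge would both favour this product-like arrangement.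

Now the calculation. The neural network potential OrbMol v2 produced both geometries and energies. Throughout, counting starts at the minimum at the start of the path, in gas-phase electronic energy. The ring closure has a barrier that comes to 27.3 kcal/mol. The blind forecast of 23.0 kcal/mol for the barrier ended up 4.3 kcal/mol too low. Next comes a reaction energy of -4.3 kcal/mol between the path's two minima, the products lying together as an ion pair. The barrier comes from a single starting conformer.

How far have the two bonds changed at the transition state? For that question, Wiberg bond orders come from GFN2-xTB. The optimised structure shows N1-C8 with a bond order of 0.36 at the saddle point, alongside C8-Br7 with a bond order of 0.51.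

Now the bond to bromine, with its two lengths. The computed structures give C8-Br7 of length 1.95 Å at the reactant end, then C8-Br7 at 2.56 Å at the saddle point. The forecast of 2.55 Å for C8-Br7 ended up 0.01 Å too short.

The bond to nitrogen remains. The calculation sets N1-C8 at 1.54 Å at the end of the path beside N1-C8 measuring 2.00 Å in the transition state. The forecast of 2.03 Å for N1-C8 came out 0.03 Å too long. The potential aims to copy ωB97M-V with def2-TZVPD.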